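I read the drawing: `O[C@H]([C@@H](c1nc2c(n(c(/[NH+:2]=[C:1](\C)c3ccc(F)cc3)nc2=O)C)[nH]c1=O)O)C.[nH:7]1cc[cH:5][c:8]1C.c1ccc(cc1)OP([O-])(=O)Oc1ccccc1>>O=c1nc([NH:2][C@@:1](c2ccc(F)cc2)(C)[C@@H:5]2C=C[NH+:7]=[C:8]2C)n(C)c2[nH]c(c(nc12)[C@H]([C@H](C)O)O)=O.c1cccc(OP(Oc2ccccc2)(=O)[O-])c1`.

One bond has to form: C1-C5. No bond breaks as drawn. C1-N2 falls to a single bond. C5-C8 turns into a single bond. C8-N7 rises to a double bond. The drawing shows an addition of an indole or pyrrole to an iminium ion, with a phosphate beside both.

Now the neighbours. C1 carries a methyl group and a fluorophenyl ring. N2 carries one hydrogen and the fused ring system. C5, C8 and N7 all belong to the pyrrole ring. C5 carries one hydrogen. C8 carries a methyl group and stands between C5 and N7. N7 carries one hydrogen. In the reactants the positive charge is drawn on N2. In the product it is drawn on N7. No bond of the diphenyl phosphate changes as drawn. In the product C1 bears four different groups: the methyl group, the fluorophenyl ring, N2 and C5. C5 keeps its hydrogen there, so that ring now holds a carbon with four single bonds.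

How close do C1 and C5 come at the saddle point? The optimised transition state has a C1-C5 distance of 2.15 Å in the transition structure. Beside it stands a C1-C5 distance of 1.63 Å at the end of the path.

I need one convention for the next question: the Wiberg bond orders were taken from GFN2-xTB. What are the bond orders at the saddle point? I read a C1-C5 bond order of 0.36 in the transition structure, beside a C1-N2 bond order of 1.25. On the pyrrole side I find a C5-C8 bond order of 1.24 and a C8-N7 bond order of 1.41.

I turn to the climb: gas-phase free energy (1 atm, 298 K, low modes after Grimme) is meant, counted from the starting minimum, unless said otherwise; at the reactant end the molecules lie together as one complex. The source of both geometries and energies is OrbMol v2, a neural network potential. How high is it? The computation shows a barrier of 16.9 kcal/mol. And where does the step finish? It comes out with a 10.3 kcal/mol reaction energy, from one end of the path to the other, the products staying together as an ion pair. The path started from a single initial conformer. The potential was trained to match ωB97M-V/def2-TZVPD. To match DFT on like steps, the energy of the saddle point was raised by four tenths of a kcal/mol.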